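`CO/[CH:5]=[CH:9]/CCC/[CH:1]=[CH:2]/[C:7](C(F)(F)F)=[CH2:6]`

A methoxy group sits on C5 and a trifluoromethyl group sits on C7, and those are the two things to read off the drawing: `CO/[CH:5]=[CH:9]/CCC/[CH:1]=[CH:2]/[C:7](C(F)(F)F)=[CH2:6]>>CO[C@@H:5]1[CH2:6][C:7](C(F)(F)F)=[CH:2][C@@H:1]2CCC[C@H:9]21`. What lies next to them? C5 is doubly bonded to C9, so the oxygen of the methoxy group stands on one end of an alkene, an enol ether. C7 is doubly bonded to the methylene end C6 and singly bonded to C2, and C2 is doubly bonded to C1. That gives you a diene running C1, C2, C7, C6, with the trifluoromethyl group on an inner carbon. C1, C2, C5 and C9 each carry one hydrogen, C6 carries two and C7 has none.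

What ties the two parts to each other? Three methylene groups link C9 to C1, so diene and alkene belong to one open chain, and the reaction is an intramolecular Diels-Alder closure.

Now follow the atoms into the product. Which bonds must form? Look at what is joined there: C6-C5 forms and C1-C9 forms, so each end carbon of the diene takes one carbon of the alkene. Where does the remaining double bond stand? Between C2 and C7, with the trifluoromethyl group still on C7.

What rings do you get? The product has a six-membered ring of C5, C6, C7, C2, C1 and C9, and a five-membered ring of C1, C9 and the three methylene groups. The methoxy group stays on C5, right beside the ring fusion at C9, and C6 is now a ring methylene between C5 and C7. The product as drawn has stereocentres at C5, C1 and C9.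

No structure was relaxed in a solvent: each number there rests on single points at the gas-phase geometries and is set against the gas phase; energies are electronic, at B3LYP-D3(BJ)/def2-SVP, the barrier counted from the minimum at the reactant end of the path; 0.5 kcal/mol or less counts as about the same. The saddle point between these structures has the trans shape. The calculation gives this closure a barrier of 25.9 kcal/mol in the gas phase. Acetonitrile lowers the barrier by 0.8 kcal/mol in the conductor-like model and lowers it by 1.3 kcal/mol in SMD. Toluene lowers the barrier by 0.4 kcal/mol in the conductor-like model and lowers it by 0.6 kcal/mol in SMD: the first counts as about the same as in the gas phase. Acetonitrile and toluene leave the barrier about where the other does, 0.4 kcal/mol apart, both in the conductor-like model. By charge is meant the IAO charge. The labelled atoms are the diene carbons C1, C2, C7 and C6 and the alkene carbons C5 and C9: C6-C5 forms, C1-C9 forms, C7-C2 rises to a double bond, C6-C7 drops to a single bond, C2-C1 drops to a single bond and C5-C9 drops to a single bond. The labelled atoms bear about as much charge, whatever its sign, at the transition state as at the reactant end of the path. Take 100 steps computed alike whose labelled atoms bear about as much charge, signs aside, at the transition state: acetonitrile in the conductor-like model lowers the barrier in 47 of them, leaves it about the same in 35 and raises it in 18; this step is among the 47 with the lower barrier; in SMD acetonitrile lowers this step's barrier.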